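`[H]/N=[CH:1]\[N:2](C)[C:5](=O)[C:9](=O)O`

Take the ring of four reacting atoms at the saddle point, C1, N2, C5 and C9, and find them in the reaction as drawn: `[H]/N=[CH:1]\[N:2](C)[C:5](=O)[C:9](=O)O>>C[N:2]=[C:5]=O.[H]/N=[CH:1]\[C:9](=O)O`. The steps classed with this one are steps that start from one molecule, taken from two public data sets and computed anew; they share one pattern of bonds with it: a carbon-carbon bond forms, a carbon-carbon bond breaks, a carbon-nitrogen bond breaks and a carbon-nitrogen single bond becomes a double bond. Of a structure only the changing bonds, and which of them have an atom in common, decide on membership; 10 non-hydrogen atoms is the largest member's size.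

What are you looking at in the reactant? N2 is an amide nitrogen with three substituents: a methyl group, C1 and the carbonyl carbon C5. C1 carries one hydrogen and a double bond to an imine nitrogen, which has a hydrogen of its own. C5 is joined to C9, and C9 is the carbon of a carboxylic acid group, with its carbonyl oxygen and its hydroxyl group. Which bonds change? C9-C1 forms, between the acid carbon and the imine carbon. C5-C9 breaks, and so does N2-C1. N2-C5 rises to a double bond. And what comes out? Two molecules. One is methyl isocyanate, `C[N:2]=[C:5]=O`, where C5 now bears double bonds to N2 and to oxygen. The other is the imine of glyoxylic acid, `[H]/N=[CH:1]\[C:9](=O)O`, where C1 now bears the acid carbon C9.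

In this class one molecule passes through the saddle point; its barriers here are measured from the minimum at the reactant end of the path, at B3LYP-D3(BJ)/def2-SVP, gas phase, on that level's own geometries and harmonic frequencies. No vibration is ever at rest; what all of them keep at absolute zero is the zero-point energy, and its change enters the barrier. This step's barrier is 80.7 kcal/mol in electronic energy and 77.1 kcal/mol with zero-point energy: a correction of -3.6 kcal/mol. Counted over 151 of the class's steps, the correction has a median of -3.2 kcal/mol; the middle four fifths reach from -4.2 kcal/mol to -2.4 kcal/mol; the step told here lies inside that range. With only the electronic barrier of a further step in hand: take off 3.2 kcal/mol, keep 1.0 kcal/mol as margin; at least four of five counted steps lay inside. 80.7 kcal/mol less 3.2 kcal/mol leaves 77.5 kcal/mol; computed: 77.1 kcal/mol; the gap, 0.4 kcal/mol, lies inside the margin.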